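The diene `C/[CH:6]=[CH:8]/[CH:7]=[CH:3]/Cl` carries a methyl group on C6 and a chlorine atom on C3, its two terminal carbons; the inner carbons C8 and C7 bear only hydrogen. Its partner `C[N:4]=[O:1]` is a nitroso compound in which N4, bonded to a methyl group, is doubly bonded to O1. With labels the step is written `C/[CH:6]=[CH:8]/[CH:7]=[CH:3]/Cl.C[N:4]=[O:1]>>C[C@@H:6]1[CH:8]=[CH:7][C@H:3](Cl)[O:1][N:4]1C`. The drawn structures fix what has to happen. C6-N4 forms and C3-O1 forms, which puts the nitrogen atom on the methyl-bearing carbon and the oxygen atom on the chlorine-bearing carbon. C6-C8 drops to a single bond, and C7-C3 drops to a single bond. C8-C7 rises to a double bond, and N4-O1 drops to a single bond. The product `C[C@@H:6]1[CH:8]=[CH:7][C@H:3](Cl)[O:1][N:4]1C` is a six-membered heterocycle with two stereocentres, C6 and C3. At the saddle point the reacting atoms form a ring of six atoms, and the arrangement located is the exo one. How high does this saddle point lie above the two separate molecules, and how much energy is released on closing the ring? A convention comes ahead of the energies: the level is B3LYP-D3(BJ)/def2-SVP in the gas phase and the energies are given in electronic energy, unless something else is named; a barrier is counted from the separated molecules. The geometry's own level yields a barrier in electronic energy above the separated molecules at B3LYP-D3(BJ)/def2-SVP in the gas phase that comes to 10.6 kcal/mol. For the whole step the same treatment returns a -37.7 kcal/mol reaction energy in electronic energy between the separate, relaxed molecules of the two sides at B3LYP-D3(BJ)/def2-SVP in the gas phase. How do these two quantities come out when other levels are applied as single points to the same optimised structures? Taking the other levels one by one, set against B3LYP-D3(BJ)/def2-SVP, M06-2X/6-311+G(d,p)//B3LYP-D3(BJ)/def2-SVP raises the barrier, counted from the separated molecules, by 8.0 kcal/mol, both in electronic energy in the gas phase. The corresponding energy of the step is a -40.5 kcal/mol reaction energy in electronic energy between the separate, relaxed molecules of the two sides at M06-2X/6-311+G(d,p)//B3LYP-D3(BJ)/def2-SVP in the gas phase. As for the next level, set against B3LYP-D3(BJ)/def2-SVP, ωB97X-D/def2-SVP//B3LYP-D3(BJ)/def2-SVP raises the barrier, counted from the separated molecules, by 5.9 kcal/mol, both in electronic energy in the gas phase. Ring closure here comes with a -42.0 kcal/mol reaction energy in electronic energy between the separate, relaxed molecules of the two sides at ωB97X-D/def2-SVP//B3LYP-D3(BJ)/def2-SVP in the gas phase. For the remaining level, set against B3LYP-D3(BJ)/def2-SVP, ωB97M-V/def2-TZVP//B3LYP-D3(BJ)/def2-SVP raises the barrier, counted from the separated molecules, by 10.1 kcal/mol, both in electronic energy in the gas phase. Its value for the step as a whole is a -37.7 kcal/mol reaction energy in electronic energy between the separate, relaxed molecules of the two sides at ωB97M-V/def2-TZVP//B3LYP-D3(BJ)/def2-SVP in the gas phase. Set side by side for this one saddle point, keeping the structures of the saddle point and of the minima on both sides as B3LYP-D3(BJ)/def2-SVP gave them, the barrier in electronic energy above the separated molecules in the gas phase is 10.6 kcal/mol at B3LYP-D3(BJ)/def2-SVP, 18.6 kcal/mol at M06-2X/6-311+G(d,p), 20.7 kcal/mol at ωB97M-V/def2-TZVP and 16.5 kcal/mol at ωB97X-D/def2-SVP.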